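`C/[C:6](c1cccc(F)c1)=[S+:7]\[O-:4].FC(F)(F)[C:1]#[CH:2]>>C[C@:6]1(c2cccc(F)c2)[S:7][O:4][CH:2]=[C:1]1C(F)(F)F`

`C/[C:6](C1OCCO1)=[S+:7]\[O-:4].FC(F)(F)[C:1]#[CH:2]>>C[C@@:6]1(C2OCCO2)[S:7][O:4][CH:2]=[C:1]1C(F)(F)F`

As drawn, from left to right, either reaction is a 1,3-dipolar cycloaddition of a sulfine (a thiocarbonyl oxide) to an alkyne.

Both reactions use the same alkyne and the same reacting core. The alkyne is a terminal one: C1 carries the trifluoromethyl group, C2 carries a hydrogen, and the two are joined by a triple bond. In each sulfine, C6 is doubly bonded to S7, which bears a formal positive charge, and S7 is singly bonded to O4, which bears a formal negative charge; C6 also carries a methyl group. Two bonds form, C6-C1 and O4-C2, and none is drawn as breaking. C6-S7 drops to a single bond, and C1-C2 drops to a double bond. The formal charges on S7 and O4 disappear. The one group that is changed is the remaining substituent on C6, an atom that gains a bond. In the 3-fluorophenyl member it is a benzene ring attached through a ring carbon, with fluorine at the meta position to that attachment. In the 1,3-dioxolan-2-yl member it is a saturated five-membered ring attached through the carbon that lies between its two oxygens. Each product is a five-membered ring of C6, S7, O4, C2 and C1. C6 is now a stereocentre with methyl, the changed group, S7 and C1 around it, drawn as one configuration. C1 and C2 form the ring's double bond, with the trifluoromethyl group on C1 and the hydrogen on C2, which is bonded to O4.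

The kind of energy and the medium stay the same throughout: electronic energy, in the gas phase; the energies at both levels rest on the geometries optimised at B3LYP-D3(BJ)/def2-SVP; the zero of both barriers is the separated molecules; gaps of 1.0 kcal/mol or less are left uncalled. At B3LYP-D3(BJ)/def2-SVP, the 3-fluorophenyl member has a barrier of 6.8 kcal/mol and the 1,3-dioxolan-2-yl member one of 8.7 kcal/mol: the two lie 1.9 kcal/mol apart, and the 3-fluorophenyl member has the lower barrier. At ωB97M-V/def2-TZVP one finds a barrier of 17.5 kcal/mol for the 3-fluorophenyl member and of 19.8 kcal/mol for the 1,3-dioxolan-2-yl member: the 3-fluorophenyl member has the lower barrier, by 2.3 kcal/mol. Between B3LYP-D3(BJ)/def2-SVP and ωB97M-V/def2-TZVP the two barriers move by +10.7 kcal/mol (the 3-fluorophenyl member) and +11.1 kcal/mol (the 1,3-dioxolan-2-yl member); with its sign, as the 1,3-dioxolan-2-yl member's barrier less the 3-fluorophenyl member's, the gap reads +1.9 kcal/mol and then +2.3 kcal/mol: a move of 0.4 kcal/mol. With 613 pairs of 496 reactions of this class counted, 10.3 kcal/mol is the median size of a barrier's move and 0.5 kcal/mol that of a gap's; eight of ten gaps move by 1.1 kcal/mol or less; of the 310 pairs with a called gap at B3LYP-D3(BJ)/def2-SVP the order is the same at ωB97M-V/def2-TZVP for 240, the other way round for none and too close to call for 70; this pair is one of those counted. For a further pair of this class, the gap at B3LYP-D3(BJ)/def2-SVP stands for the gap at ωB97M-V/def2-TZVP, give or take 1.1 kcal/mol in eight cases of ten; the barriers themselves move at least twice as far: 10.3 kcal/mol in the median against 0.5 kcal/mol; what is counted is what the change of level does to a pair's gap, not the error of either level. This pair's gap moves by 0.4 kcal/mol, within the allowance of 1.1 kcal/mol; the 3-fluorophenyl member has the lower barrier at B3LYP-D3(BJ)/def2-SVP and at ωB97M-V/def2-TZVP alike: the order holds.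

How often such an estimate holds was counted on some computed cases of the class; for further cases it may hold less often.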